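The bonds to be broken and made are read from the reaction as drawn, `C/C(CC#N)=[C:5]1/[CH2:4][C:7](=O)[O:6]1>>CC(CC#N)=[C:5]=[CH2:4].O=[C:7]=[O:6]`: C4-C7 and O6-C5 break, while C4-C5 and C7-O6 each rise to a double bond. The step drawn here, read from left to right, is a loss of carbon dioxide from a 4-alkylidene beta-lactone to an allene. The reactant is one molecule, and it contains a four-membered ring of three carbons and one oxygen. Within that ring, C7 is a carbonyl carbon, with a second oxygen doubly bonded to it outside the ring, and O6 is the ring oxygen. C4 is a methylene carbon carrying two hydrogens. C5 carries an exocyclic double bond to a carbon that bears a methyl group and a cyanomethyl group. The two bonds that break lie on opposite sides of the ring, and their loss parts the C4-C5 pair from the C7-O6 pair. Two molecules stand on the product side. In the allene, the new double bond joins C4 and C5, with C4 as the methylene end and C5 as the middle carbon. In carbon dioxide, C7 is doubly bonded to O6 and to the former carbonyl oxygen. No bond joins two atoms that were apart in the reactant: each new double bond lies along a bond drawn single on the left. Throughout this class one molecule becomes two; both reaction energies are differences between the separate, relaxed molecules of the two sides, product side less reactant side; the level is B3LYP-D3(BJ)/def2-SVP in the gas phase, for geometries and harmonic frequencies too. For this step the calculation gives a reaction energy of 1.5 kcal/mol in electronic energy and of -1.5 kcal/mol with zero-point energy: its correction is -3.0 kcal/mol. The correction is a change in zero-point energy, the energy that every vibration keeps even at absolute zero: one molecule ends as two, so some vibrations have turned into free motion, and the product side holds less zero-point energy. Class aside, over 8,144 computed steps in which one molecule becomes two, none larger than 24 non-hydrogen atoms, -3.8 kcal/mol is the median correction, and from -5.0 kcal/mol to -2.4 kcal/mol lie four in five; for any such step of a class not counted here: take 3.8 kcal/mol off its electronic reaction energy; margin 1.4 kcal/mol. The 60 steps counted for this class have their median correction at -3.1 kcal/mol, and four in five of the corrections lie between -3.3 kcal/mol and -2.9 kcal/mol; the step told here stands inside that range. On a further step of the class the estimate of the reaction energy with zero-point energy is its electronic reaction energy less 3.1 kcal/mol, give or take 0.2 kcal/mol (how far that range reaches from its median); it is the correction's spread that the margin measures: how accurate the reaction energy is at this level is another matter. Worked on this step, the rule by the count of molecules gives -2.3 kcal/mol; computed: -1.5 kcal/mol; 0.8 kcal/mol apart, inside the count's margin of 1.4 kcal/mol. With the class's median instead, 1.5 kcal/mol less 3.1 kcal/mol makes -1.6 kcal/mol, 0.1 kcal/mol away from the computed -1.5 kcal/mol, inside the class's margin of 0.2 kcal/mol; the nearer estimate is the class's.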